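`C[C:2]#[CH:6].C1CCC([S:3][OH:5])C1>>C/[CH:2]=[CH:6]/[S@:3](C1CCCC1)=[O:5]`

`C[C:2]#[CH:6].COC(OC)[S:3][OH:5]>>COC(OC)[S@:3](/[CH:6]=[CH:2]/C)=[O:5]`

One class holds both reactions shown: taken from left to right as drawn, either one is a syn addition of a sulfenic acid to an alkyne over five centres, giving the vinyl sulfoxide.

The cyclopentyl member and the dimethoxymethyl member share the alkyne, propyne, and the same reacting atoms: its internal carbon C2, which carries the methyl group, its terminal carbon C6, and the sulfur S3, oxygen O5 and hydrogen H5 of the sulfenic acid. On the left-hand side of each reaction stand two separate molecules, propyne and the sulfenic acid, in which S3 is bonded to O5 and O5 to H5. On the right-hand side stands one molecule, the vinyl sulfoxide. It has two bonds that the left-hand side lacks: C2-H5 and C6-S3. O5-H5 is gone. C2-C6 is drawn triple on the left-hand side and double on the right-hand side; the sulfur-oxygen bond is drawn single on the left-hand side and double on the right-hand side. The cyclopentyl member carries a five-membered carbon ring on S3, joined through one ring carbon. The dimethoxymethyl member carries in that position one carbon bearing two methoxy groups and a hydrogen. On both sides of each reaction this group stands directly on S3, an atom whose bonds change.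

What is compared throughout is the reaction energy at B3LYP-D3(BJ)/def2-SVP in the gas phase; the structures of reactants and products were optimised once, at B3LYP-D3(BJ)/def2-SVP, and their harmonic frequencies come from that level too; a reaction energy is, for both members, the difference between the separate, relaxed molecules of the two sides, left-hand side subtracted from right-hand side; lower means further towards the negative; at 1.0 kcal/mol or less apart, two reaction energies are too close to call; a molecule's zero-point-corrected energy takes in, beside the electronic energy, the energy that its harmonic vibrations keep at absolute zero.

The cyclopentyl member's reaction energy in electronic energy amounts to -27.7 kcal/mol, the dimethoxymethyl member's to -24.6 kcal/mol, so that the cyclopentyl member lies 3.1 kcal/mol lower.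

The reaction energies in the zero-point-corrected energy are -24.7 kcal/mol (the cyclopentyl member) and -21.9 kcal/mol (the dimethoxymethyl member): the cyclopentyl member is lower in reaction energy by 2.8 kcal/mol.

The difference, the dimethoxymethyl member's reaction energy less the cyclopentyl member's, is what a formal exchange would cost or give: the dimethoxymethyl member's reaction forwards together with the cyclopentyl member's backwards.

On going from electronic energy to the zero-point-corrected energy the reaction energy of the cyclopentyl member shifts by +3.0 kcal/mol, the one of the dimethoxymethyl member by +2.7 kcal/mol; that takes the difference from +3.1 kcal/mol to +2.8 kcal/mol: a change of 0.3 kcal/mol.

From 172 reactions of this class 217 pairs were formed and counted: the median sizes are 2.9 kcal/mol for the shift of a reaction energy and 0.1 kcal/mol for the change of a difference; in eight pairs out of ten the change stays at 0.2 kcal/mol or less; 144 pairs can be ranked in electronic energy, and in the zero-point-corrected energy the ranking is unchanged in 143, reversed in none and lost, as too close, in 1; that count includes this pair.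

On a further pair from this class, estimate the difference in the zero-point-corrected energy by the one in electronic energy; eight times out of ten the two lie within 0.2 kcal/mol; the ranking is kept in 143 of 144 ranked pairs; one reaction energy alone shifts by 2.9 kcal/mol in the median, at least double the 0.1 kcal/mol of a difference; the counts compare one setting with the other and give no verdict on the harmonic treatment.

In this pair the difference changes by 0.3 kcal/mol, outside the rule's 0.2 kcal/mol; the ranking is the same both times: the cyclopentyl member lies lower in electronic energy and in the zero-point-corrected energy.

How often such an estimate holds was counted on some computed cases of the class; for further cases it may hold less often.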